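The forecaster saw the structures, the bonds that change, the level and the medium, and it saw no number of the calculation. The reaction as drawn is `C[C:9]1=[C:1](Oc2ccccc2)[CH2:7]C[CH2:4]1>>C[C:9]1=[CH:4]C[CH:7]=[C:1]1Oc1ccccc1.[H][H]`. As drawn, from left to right, this step is a loss of dihydrogen from a five-membered ring (a 1,4-elimination across the ring). The five-membered ring of the reactant holds a double bond between C9 and C1, with a methyl group on C9 and a phenoxy group on C1. C7 is joined to C1, and C4 is joined to C9. Each of these two ring carbons carries one of the departing hydrogens, H7 on C7 and H4 on C4, and a single methylene links them on the far side of the ring. The bonds H7-C7 and C4-H4 break, and H7-H4 forms. In the drawing, C7-C1 rises to a double bond, C9-C4 rises to a double bond, and C1-C9 drops to a single bond.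

The forecaster expected H4 and H7 to leave as one molecule, approaching each other while both of their bonds to carbon lengthened. It reasoned that H7-C7 and C4-H4 would be given up for H7-H4 and some new conjugation. The forecaster concluded that this exchange would cost energy. The forecaster judged that the methyl group on C9 and the phenoxy group on C1 would lower that cost only slightly. The forecaster thought the phenoxy oxygen would donate into C1, and mistakenly pictured that carbon going trigonal, though it is already trigonal in the reactant. At the transition state, H7-H4 should already be close to its final length. C4-H4 should be stretched only in part. The forecaster reasoned that a nearly complete new bond beside partly broken old bonds and a partly flattened ring would put the transition state in the middle of the path.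

Now the energies. Unless the sentence names something else, read every energy as free energy (low modes after Grimme, 1 M) at ωB97M-V/def2-TZVP on geometries from B3LYP-D3(BJ)/def2-SVP in the gas phase and every barrier as measured from the reactant at its lowest located minimum. For the change from one side of the equation to the other, the calculation gives a reaction energy of 19.0 kcal/mol at ωB97M-V/def2-TZVP//B3LYP-D3(BJ)/def2-SVP in the gas phase, in free energy (low modes after Grimme, 1 M), between the separate, relaxed molecules of the two sides. The climb to the transition state comes out as a 61.1 kcal/mol barrier at ωB97M-V/def2-TZVP//B3LYP-D3(BJ)/def2-SVP in the gas phase, in free energy (low modes after Grimme, 1 M), above the reactant at its lowest located minimum. The blind forecast of 61.0 kcal/mol for the barrier in free energy (low modes after Grimme, 1 M) above the reactant at its lowest located minimum at ωB97M-V/def2-TZVP//B3LYP-D3(BJ)/def2-SVP in the gas phase came out 0.1 kcal/mol too low, which counts as a hit. The path runs in one stage.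

What does the geometry at the top of that climb look like? The departing pair ends as a molecule with an H7-H4 distance of 0.76 Å at the product end of the path, and the optimised transition state has an H7-H4 distance of 0.99 Å at the transition state. The forecast of 0.99 Å for H7-H4 came out exactly right, which counts as a hit. On one side of the ring, the path runs from a C4-H4 distance of 1.11 Å at the reactant end of the path to a C4-H4 distance of 1.58 Å at the transition state. The forecast of 1.45 Å for C4-H4 came out 0.13 Å too short. On the other side, the computed structures give an H7-C7 distance of 1.11 Å at the reactant end of the path and an H7-C7 distance of 1.57 Å at the transition state. H7-C7 at the transition state, 1.57 Å, and C4-H4, 1.58 Å, are about the same.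

The electronic picture comes next. The charges are IAO charges and the bond orders are of Wiberg's kind, in the IAO basis, at B3LYP-D3(BJ)/def2-SVP. The three bonds to hydrogen show an H7-H4 bond order of 0.49 at the transition state, an H7-C7 bond order of 0.40 and a C4-H4 bond order of 0.39. The ring bonds show a C7-C1 bond order of 1.34, a C9-C4 bond order of 1.37 and a C1-C9 bond order of 1.39. What do the departing atoms carry? The computed charges are 0.13 e on H7 at the reactant end of the path and 0.01 e on H7 at the transition state, and for the partner atom 0.12 e on H4 at the reactant end of the path and -0.01 e on H4 at the transition state. The ring carbons that give up these atoms have -0.26 e on C7 at the reactant end of the path and -0.20 e on C7 at the transition state, and on the opposite side -0.24 e on C4 at the reactant end of the path and -0.16 e on C4 at the transition state.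

How far has each bond come? H7-C7 has made 58% of its change in bond order, and C4-H4 has made 58% of its change in bond order. At the transition state, C4-H4 and H7-C7 are about equally far along, and along the path C4-H4 and H7-C7 change together. H7-H4 has made 49% of its change in bond order at the transition state. By this measure it trails the breaking bonds, against the forecaster's guess of a nearly complete new bond beside partly broken old ones. The three forming and breaking bonds have made 55% of their change in bond order on average, with a synchronicity of 0.95 at the transition state. The blind forecast that the transition state would be central holds: the transition state is central.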